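`N#CC[SiH2:1][CH2:2][C:6]#[N:5]`

Si1 carries two hydrogens, a cyanomethyl group and the methylene carbon C2. C2 stands next to the cyano carbon C6, and C6 is triple-bonded to the nitrogen N5. The cyanomethyl group on Si1 holds no labelled atom, and none of its bonds changes as drawn. The step as drawn is `N#CC[SiH2:1][CH2:2][C:6]#[N:5]>>N#CC[SiH2:1][N:5]=[C:6]=[CH2:2]`.

The step drawn here, read from left to right, is a 1,3 shift of silicon from carbon to nitrogen in alpha-silyl nitriles.

Si1-N5 forms and Si1-C2 breaks. C2-C6 rises to a double bond, and C6-N5 stands triple on the left and double on the right.

What would one expect from these structures alone? The forecaster pictured Si1 bridging C2 and N5 in one concerted event. The forecaster reasoned that silicon would tolerate a hypervalent geometry with both atoms partly bound. The forecaster concluded that the path would run in one stage with a single saddle. Si1-C2 and Si1-N5 should change together, with neither bond clearly leading. The two ends of the path should be comparable in stability, so the transition state should sit near the middle of the path. The forecaster argued that poor overlap between silicon and the nitrogen lone pair would raise the barrier.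

Now to the path itself. In the calculation, unless the sentence names something else, read every energy as electronic energy at B3LYP-D3(BJ)/def2-SVP in the gas phase and every barrier as measured from the minimum at the reactant end of the path. Throughout, the bond orders are of Wiberg's kind, in the IAO basis. The atoms to watch are Si1, N5 and C2. Once 2% of the stretch of the path in which the bonds change lies behind, the electronic energy at B3LYP-D3(BJ)/def2-SVP in the gas phase has come to 14.6 kcal/mol above the minimum at the reactant end of the path; Si1-N5 measures 2.84 Å (bond order 0.04), Si1-C2 measures 1.92 Å (0.78).

Where does the transition state lie? 46% of the stretch of the path in which the bonds change lies before the transition state. Si1-C2 is further along than Si1-N5 at the transition state. The blind forecast that the transition state would be central holds: judged by how far the bond changes have come at the transition state, 52% on average (under 40% early, over 60% late), the transition state is central; the per cent of the stretch says where it lies on the way, which is another measure.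

How high is that saddle? The climb to it comes out as a barrier of 50.5 kcal/mol at ωB97M-V/def2-TZVP//B3LYP-D3(BJ)/def2-SVP in the gas phase, in electronic energy, above the minimum at the reactant end of the path. Beside it stands a barrier of 53.6 kcal/mol at B3LYP-D3(BJ)/def2-SVP in the gas phase, in electronic energy, above the minimum at the reactant end of the path. The blind forecast of 37.0 kcal/mol for the barrier in electronic energy above the minimum at the reactant end of the path at B3LYP-D3(BJ)/def2-SVP in the gas phase was 16.6 kcal/mol too low.

Where along the stretch does each of the two bonds reach its midpoint? Si1-C2 is half changed at 35% of the stretch of the path in which the bonds change. Si1-N5 is half changed at 55% of that stretch. The sequence of these changes: the blind forecast that the two bonds would change together along the path has the numbers leaning against it: they put Si1-C2 ahead, though not by enough on every measure for a firm call. For the shape of the whole path, the forecast that the path would run in one stage holds: along the path the bonds change in one stage.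

And on the far side of the saddle, what has become of Si1-N5 and Si1-C2? Once 74% of the stretch of the path in which the bonds change lies behind, the electronic energy at B3LYP-D3(BJ)/def2-SVP in the gas phase has come to 33.1 kcal/mol above the minimum at the reactant end of the path; Si1-N5 measures 1.85 Å (bond order 0.68), Si1-C2 measures 2.92 Å (0.04). From the point at 74% of that stretch the energy has 26.5 kcal/mol yet to fall to the minimum at the product end of the path. The step carries a reaction energy of 6.6 kcal/mol at B3LYP-D3(BJ)/def2-SVP in the gas phase, in electronic energy, between the minima at the two ends of the path. At this level the product end lies further above the reactant end than the blind forecast of comparable stability suggested.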